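The forecaster was given the structures, the bonds that change, the level, the medium and what was asked, and no number of the calculation. The reaction as drawn is `Clc1cccc([N:1]=[N+:7]=[N-:4])c1.CN(C)[CH:9]=[CH2:6]>>CN(C)[C@H:9]1[N:1](c2cccc(Cl)c2)[N:7]=[N:4][CH2:6]1`. As drawn, from left to right, this step is a 1,3-dipolar cycloaddition of an azide to an alkene. Partner A is `[N-:4]=[N+:7]=[N:1]c1cccc(Cl)c1`, which bears N1, N4 and N7, and partner B is `[CH2:6]=[CH:9]N(C)C`, which bears C6 and C9.

In partner A the aryl ring, which carries a chlorine atom, stands on N1. N7 is the central nitrogen and bears the formal positive charge, and N4 is the terminal nitrogen and bears the formal negative charge. In partner B the dimethylamino group stands on C9, and C6 is the methylene end. The drawing asks for two new bonds, N1-C9 and N4-C6, while C9-C6 and N1-N7 each drop to a single bond. Five atoms, N1, N7, N4, C6 and C9, make up the ring of the product. N7 stays joined to both of its neighbours there, with a double bond drawn to N4. What the drawing leaves open is how far each new bond has come at the saddle point, and how high that saddle point lies.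

The forecaster reasoned that the dimethylamino group would push electron density onto C6, and that C6 would be the nucleophilic end of partner B. It reasoned that N4 would be the electrophilic end of partner A, and that N1 would be the more nucleophilic end. The forecaster expected the main orbital interaction to run from partner B to partner A and to be concentrated at C6 and N4. From this the forecaster expected N4-C6 to be well advanced at the transition state. The forecaster expected N1-C9 to lag considerably because it would form between the two less reactive ends, and because C9 would be stabilised by the neighbouring nitrogen lone pair as cationic character gathered there. The forecaster assumed that this polarised pairing would decide the barrier above the separated molecules. The forecaster concluded that the transition state would sit early on the path to the product, with the ring still open.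

The optimised saddle point has N4-C6 measuring 1.95 Å at the transition state. The forecast of 2.10 Å for N4-C6 turned out 0.15 Å too long, which counts as a hit. At the other new bond, the same structure has N1-C9 measuring 2.50 Å. The forecast of 2.50 Å for N1-C9 turned out exactly right, which counts as a hit. The closed ring has N4-C6 measuring 1.47 Å at the product end of the path and N1-C9 measuring 1.49 Å.

The next measure is the bond order. By bond order is meant the Wiberg bond order in the IAO basis, by charge the IAO charge, at B3LYP-D3(BJ)/def2-SVP. The saddle point shows an N4-C6 bond order of 0.49 at the transition state and an N1-C9 bond order of 0.15. On the side of the starting bonds, the same structure carries a C9-C6 bond order of 1.39 and an N1-N7 bond order of 1.35. N4-C6 has covered 49% of the way to its product bond order, and N1-C9 has covered 16% of the way to its product bond order. The two forming bonds have made 32% of their change in bond order on average. The blind forecast that the transition state would be early holds: the saddle point is early. On charge, partner B has given up 0.35 e of charge at the transition state, and partner A has taken up 0.35 e of charge at the transition state.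

The remaining question is energy. Unless the sentence names something else, read every energy as electronic energy at ωB97X-D/def2-TZVP on geometries from B3LYP-D3(BJ)/def2-SVP in the gas phase and every barrier as measured from the separated molecules. The step as a whole has a reaction energy that comes to -26.5 kcal/mol between the separate, relaxed molecules of the two sides, in electronic energy at ωB97X-D/def2-TZVP//B3LYP-D3(BJ)/def2-SVP in the gas phase. The frontier orbitals of the separate partners include the HOMO of partner B at -5.3 eV at B3LYP-D3(BJ)/def2-SVP and the LUMO of partner A at -1.4 eV at B3LYP-D3(BJ)/def2-SVP. For the two possible pairings of these orbitals, the gap from the HOMO of partner A to the LUMO of partner B at B3LYP-D3(BJ)/def2-SVP, 7.7 eV, is larger than the gap from the HOMO of partner B to the LUMO of partner A at B3LYP-D3(BJ)/def2-SVP, 3.9 eV. Distortion comes next. The electronic distortion energy of partner A at B3LYP-D3(BJ)/def2-SVP in the gas phase, 24.8 kcal/mol, is larger than that of partner B, 6.3 kcal/mol. Against that stands an electronic interaction energy of -25.0 kcal/mol between the two distorted partners at the transition state at B3LYP-D3(BJ)/def2-SVP in the gas phase. The 24.8 kcal/mol of electronic energy to distort partner A, the 6.3 kcal/mol of electronic energy to distort partner B and the electronic interaction energy of -25.0 kcal/mol between them add up to the barrier of 6.1 kcal/mol in electronic energy above the separated molecules at B3LYP-D3(BJ)/def2-SVP in the gas phase. For the height of the saddle point, the calculation arrives at a 13.5 kcal/mol barrier above the separated molecules, in electronic energy at ωB97X-D/def2-TZVP//B3LYP-D3(BJ)/def2-SVP in the gas phase. The blind forecast of 11.0 kcal/mol for the barrier in electronic energy above the separated molecules at ωB97X-D/def2-TZVP//B3LYP-D3(BJ)/def2-SVP in the gas phase turned out 2.5 kcal/mol too low.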